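The forecaster pictured `CN(C)C(=O)[CH:9]=[N+:1]=[N-:4].CS[C:6]#[C:7]C>>CS[C:6]1=[C:7](C)[N:4]=[N:1][C@H:9]1C(=O)N(C)C` as a diazo dipole closing onto an alkyne through its carbon C9 and its terminal nitrogen N4. The step drawn here, read from left to right, is a 1,3-dipolar cycloaddition of a diazo compound to an alkyne. Partner A is `CN(C)C(=O)[CH:9]=[N+:1]=[N-:4]`, which bears N1, N4 and C9, and partner B is `C[C:7]#[C:6]SC`, which bears C6 and C7. The drawn product is a five-membered ring of C9, C6, C7, N4 and N1, with the methylthio group on C6, a methyl group on C7 and the dimethylamide group on C9. C9-C6 and N4-C7 are the two bonds that form.

The forecaster reasoned that the substituents should set the polarity of the encounter. It reasoned that the methylthio group should donate its sulfur lone pair into the triple bond and enrich C7. The dimethylamide group was thought to pull density out of the dipole. That withdrawal should leave N4 as the electrophilic end and damp the nucleophilic character of C9. N4 would then reach for C7, and C9 would pair with C6. The forecaster expected C9-C6 to be the longer of the two forming bonds at the transition state, because the amide would damp the carbon end and the sulfur-bearing carbon would be harder to reach. For the height of the barrier, the forecaster judged that the alkyne lacked strong activation. It reasoned that a bimolecular step should pay an entropy penalty on top of its electronic barrier. The forecaster concluded that bond formation should stand roughly midway between contact and the product bonds, and that the transition state should be central.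

In the calculation, the path runs in one stage. The geometry of the saddle point comes first, and the optimised structure has a C9-C6 distance of 2.27 Å at the transition state. The forecast of 2.40 Å for C9-C6 is 0.13 Å longer than the calculated value and counts as a hit. The second forming bond appears in the same structure, with an N4-C7 distance of 2.20 Å. The forecast of 2.28 Å for N4-C7 is 0.08 Å longer than the calculated value and counts as a hit. The ring at the end of the path carries a C9-C6 distance of 1.49 Å at the product end of the path and an N4-C7 distance of 1.43 Å.

Distances alone leave open how much bonding is present at the saddle point. By bond order is meant the Wiberg bond order in the IAO basis, by charge the IAO charge, at B3LYP-D3(BJ)/def2-SVP. The two forming bonds show a C9-C6 bond order of 0.30 at the transition state and an N4-C7 bond order of 0.29. The bonds inherited from the partners stand at a C9-N1 bond order of 1.27, a C6-C7 bond order of 2.40 and an N1-N4 bond order of 2.30. Measured against the whole path, C9-C6 has made 29% of its change in bond order, and N4-C7 has made 27% of its change in bond order. At the transition state, C9-C6 and N4-C7 are about equally far along, with a synchronicity of 0.96 at the transition state. On average the two forming bonds stand at 28% of their change in bond order at the transition state. As for the place of the saddle point on the path, the blind forecast that the transition state would be central does not hold: the transition state is early.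

The frontier orbitals of the separated molecules are the next matter. Partner A offers the HOMO of partner A at -6.4 eV at B3LYP-D3(BJ)/def2-SVP and the LUMO of partner A at -1.7 eV at B3LYP-D3(BJ)/def2-SVP. Partner B offers the HOMO of partner B at -5.8 eV at B3LYP-D3(BJ)/def2-SVP and the LUMO of partner B at 0.2 eV at B3LYP-D3(BJ)/def2-SVP. Across the two possible pairings, the gap from the HOMO of partner A to the LUMO of partner B at B3LYP-D3(BJ)/def2-SVP, 6.6 eV, is larger than the gap from the HOMO of partner B to the LUMO of partner A at B3LYP-D3(BJ)/def2-SVP, 4.1 eV.

Energies now enter the account. The level is ωB97M-V/def2-TZVP//B3LYP-D3(BJ)/def2-SVP in the gas phase, the energies are given in free energy (low modes after Grimme, 1 atm) and a barrier is counted from the separated molecules, unless something else is named. Each partner pays for taking up its shape at the saddle point, and the electronic distortion energy of partner B at B3LYP-D3(BJ)/def2-SVP in the gas phase, 12.4 kcal/mol, is smaller than that of partner A, 20.4 kcal/mol. Against this cost stands an electronic interaction energy of -18.3 kcal/mol between the two distorted partners at the transition state at B3LYP-D3(BJ)/def2-SVP in the gas phase. Over the whole step, the calculation arrives at a reaction energy that comes to -31.5 kcal/mol in free energy (low modes after Grimme, 1 atm) between the separate, relaxed molecules of the two sides at ωB97M-V/def2-TZVP//B3LYP-D3(BJ)/def2-SVP in the gas phase. The electronic account of the climb shows a 14.4 kcal/mol barrier in electronic energy above the separated molecules at B3LYP-D3(BJ)/def2-SVP in the gas phase. In free energy, the climb comes out as a 34.7 kcal/mol barrier in free energy (low modes after Grimme, 1 atm) above the separated molecules at ωB97M-V/def2-TZVP//B3LYP-D3(BJ)/def2-SVP in the gas phase. The blind forecast of 27.0 kcal/mol for the barrier in free energy (low modes after Grimme, 1 atm) above the separated molecules at ωB97M-V/def2-TZVP//B3LYP-D3(BJ)/def2-SVP in the gas phase lies 7.7 kcal/mol under the calculated value.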